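What is the barrier of the step `C[S:8][O:9][CH2:2][C:7]#[C:6]c1ccccc1Cl>>C[S@@:8](=[O:9])[C:6](c1ccccc1Cl)=[C:7]=[CH2:2]`, and which number does that word stand for?

On the left, S8 carries a methyl group and is bonded to O9; O9 sits on the methylene carbon C2, C2 on the alkyne carbon C7, and the other alkyne carbon, C6, bears the ortho-chlorophenyl ring. The step drawn here, read from left to right, is a [2,3]-sigmatropic rearrangement of a propargylic sulfenate to an allenyl sulfoxide. The bond C6-S8 forms and C2-O9 breaks, while C7-C2 and O9-S8 each rise to a double bond and C6-C7 drops from a triple to a double bond; the reacting atoms form a ring of five atoms at the transition state.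

The forecaster reasoned that a large polarizable sulfur and a weak sulfur-oxygen bond should make the reorganisation to the sulfoxide easy. The forecaster argued that the linear alkyne would have to bend toward sulfur and that the forming allene would add to the cost. The forecaster thought that the aryl ring on C6 should lower the barrier through conjugation with the forming allene. The forecaster concluded that the barrier would be accessible near room temperature. The forecaster expected a clearly exothermic step, with the strong sulfur-oxygen double bond paying for the allene.

To fix the terms, energies are given in electronic energy at ωB97M-V/def2-TZVP//B3LYP-D3(BJ)/def2-SVP in the gas phase, unless something else is named, and a barrier is counted from the reactant at its lowest located minimum. For the step itself the calculation finds a 23.8 kcal/mol barrier in electronic energy above the reactant at its lowest located minimum at ωB97M-V/def2-TZVP//B3LYP-D3(BJ)/def2-SVP in the gas phase. As to the height of this saddle point, the blind forecast of 22.0 kcal/mol for the barrier in electronic energy above the reactant at its lowest located minimum at ωB97M-V/def2-TZVP//B3LYP-D3(BJ)/def2-SVP in the gas phase lies 1.8 kcal/mol under the calculated value and counts as a hit.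

Zero-point energy is the vibrational energy that a molecule keeps in its lowest vibrational state. Adding it to the electronic energy gives the next number. With that correction the step shows a 21.8 kcal/mol barrier in electronic energy with zero-point energy above the reactant at its lowest located minimum at ωB97M-V/def2-TZVP//B3LYP-D3(BJ)/def2-SVP in the gas phase. Enthalpy is the next kind. The same saddle point has a 21.6 kcal/mol barrier in enthalpy above the reactant at its lowest located minimum at ωB97M-V/def2-TZVP//B3LYP-D3(BJ)/def2-SVP in the gas phase. Free energy follows, in the harmonic treatment, at both standard states. The step then shows a 22.8 kcal/mol barrier in free energy (harmonic, 1 atm) above the reactant at its lowest located minimum at ωB97M-V/def2-TZVP//B3LYP-D3(BJ)/def2-SVP in the gas phase and a 22.8 kcal/mol barrier in free energy (harmonic, 1 M) above the reactant at its lowest located minimum at ωB97M-V/def2-TZVP//B3LYP-D3(BJ)/def2-SVP in the gas phase. Treating the low modes after Grimme is the last variation, again at both standard states. This yields a 22.3 kcal/mol barrier in free energy (low modes after Grimme, 1 atm) above the reactant at its lowest located minimum at ωB97M-V/def2-TZVP//B3LYP-D3(BJ)/def2-SVP in the gas phase and a 22.3 kcal/mol barrier in free energy (low modes after Grimme, 1 M) above the reactant at its lowest located minimum at ωB97M-V/def2-TZVP//B3LYP-D3(BJ)/def2-SVP in the gas phase.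

The starting point of the count remains, and one molecule rearranges here. The calculation also has a 23.8 kcal/mol barrier in electronic energy above the minimum at the reactant end of the path at ωB97M-V/def2-TZVP//B3LYP-D3(BJ)/def2-SVP in the gas phase.

The step leads to the allenyl sulfoxide. The first figure for this end of the path is a reaction energy in electronic energy between the minima at the two ends of the path at B3LYP-D3(BJ)/def2-SVP in the gas phase that comes to 8.8 kcal/mol. Next stands a reaction energy in electronic energy between the minima at the two ends of the path at ωB97M-V/def2-TZVP//B3LYP-D3(BJ)/def2-SVP in the gas phase that comes to -1.3 kcal/mol. The third figure is a reaction energy in electronic energy between the separate, relaxed molecules of the two sides at ωB97M-V/def2-TZVP//B3LYP-D3(BJ)/def2-SVP in the gas phase that comes to -3.1 kcal/mol. On the balance of the step, the blind forecast of -18.0 kcal/mol for the reaction energy in electronic energy between the separate, relaxed molecules of the two sides at ωB97M-V/def2-TZVP//B3LYP-D3(BJ)/def2-SVP in the gas phase lies 14.9 kcal/mol under the calculated value.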